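The azide `COC(=O)[N:2]=[N+:6]=[N-:1]` carries an ester group on N2, while N1 is its bare terminal nitrogen. The formyl member pairs it with `C/C=C/C=O`, as drawn in `COC(=O)[N:2]=[N+:6]=[N-:1].C/[CH:5]=[CH:9]/C=O>>COC(=O)[N:2]1[N:6]=[N:1][C@@H:9](C=O)[C@@H:5]1C`. The methyl member pairs it with `C/C=C/C`, as drawn in `COC(=O)[N:2]=[N+:6]=[N-:1].C/[CH:5]=[CH:9]/C>>COC(=O)[N:2]1[N:6]=[N:1][C@H:9](C)[C@H:5]1C`. In both alkenes C5 bears a methyl group. The one change sits on C9, an atom that takes part directly in the reaction: it bears a formyl group in one member and a methyl group in the other. Two bonds form, N2-C5 and N1-C9, and a ring of five atoms closes.

The forecaster reasoned that an electron-poor azide should react faster with an electron-rich alkene. The forecaster expected a dialkyl alkene with no conjugation to sacrifice to meet a comparatively low barrier. It reasoned that the formyl member would give up its enal conjugation at the transition state at a real energetic cost. The forecaster concluded that the methyl member would have the lower barrier and guessed a size for the gap.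

Unless something else is named, an energy here is an electronic energy at ωB97M-V/def2-TZVP on geometries from B3LYP-D3(BJ)/def2-SVP in the gas phase and a barrier is counted from the separated molecules. The blind forecast that the methyl member would have the lower barrier does not hold: the barrier in electronic energy above the separated molecules at ωB97M-V/def2-TZVP//B3LYP-D3(BJ)/def2-SVP in the gas phase for the formyl member, 19.6 kcal/mol, is lower than that for the methyl member, 20.7 kcal/mol. On the size of the difference, the blind forecast of 2.5 kcal/mol for the gap by which the methyl member would lie below the other, both barriers taken in electronic energy above the separated molecules at ωB97M-V/def2-TZVP//B3LYP-D3(BJ)/def2-SVP in the gas phase, came out 3.6 kcal/mol too large. In the calculation, the barrier in electronic energy above the separated molecules at ωB97M-V/def2-TZVP//B3LYP-D3(BJ)/def2-SVP in the gas phase of the formyl member lies 1.1 kcal/mol below that of the methyl member.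

The change stands on C9. The next question concerns the new bond at that carbon, N1-C9. In the optimised structures, N1-C9 at the transition state of the formyl member, 2.28 Å, is longer than that bond at the transition state of the methyl member, 2.16 Å. The neighbouring carbon, C5, is the site of the other new bond, N2-C5. Here N2-C5 at the transition state of the formyl member, 2.07 Å, is shorter than that bond at the transition state of the methyl member, 2.22 Å. Within each member, N1-C9 at the transition state of the formyl member, 2.28 Å, is longer than N2-C5, 2.07 Å, and N2-C5 at the transition state of the methyl member, 2.22 Å, is longer than N1-C9, 2.16 Å. On the position along the path, the transition state is early in both members.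

Now the reacting atoms. Charges are IAO charges and bond orders are Wiberg bond orders in the IAO basis, at B3LYP-D3(BJ)/def2-SVP. On the alkene side, the charge on C9 at the transition state of the methyl member, -0.13 e, is more positive than that at the transition state of the formyl member, -0.23 e, and the charge on C5 at the transition state of the methyl member, -0.06 e, is more negative than that at the transition state of the formyl member, -0.01 e. On the azide side, the charge on N2 at the transition state of the methyl member, -0.23 e, is more negative than that at the transition state of the formyl member, -0.20 e, and the charge on N1 at the transition state of the formyl member, -0.10 e, is more positive than that at the transition state of the methyl member, -0.13 e.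

Where the step ends, the reaction energy in electronic energy between the separate, relaxed molecules of the two sides at ωB97M-V/def2-TZVP//B3LYP-D3(BJ)/def2-SVP in the gas phase for the methyl member, -33.4 kcal/mol, is lower than that for the formyl member, -27.0 kcal/mol. Back at the barriers, the geometry's own level comes next: the barrier in electronic energy above the separated molecules at B3LYP-D3(BJ)/def2-SVP in the gas phase for the methyl member, 13.4 kcal/mol, is higher than that for the formyl member, 12.2 kcal/mol.

Does the N1-C9 distance at the transition state go along with the barrier here?

In this pair the lower barrier in electronic energy above the separated molecules at ωB97M-V/def2-TZVP//B3LYP-D3(BJ)/def2-SVP in the gas phase goes with the longer N1-C9 distance at the transition state.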